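Take this reaction: `c1cc([C@@H:6]2[CH:4]=[CH:3][CH2:9][N:2]=[N:5]2)ccn1>>c1cc(/[CH:6]=[CH:4]\[CH:3]=[CH2:9])ccn1.[N:5]#[N:2]`. Which bonds have to be made and broken? C6-N5 breaks and C9-N2 breaks: those are the two bonds that tie the nitrogen pair into the ring. No bond forms between atoms that were apart. What carries the rest of the change? Bond orders. C6-C4 rises to a double bond, C3-C9 rises to a double bond, and C4-C3 drops to a single bond. N2-N5 rises to a triple bond, and that is the dinitrogen that leaves.

Now look at the reactant on its own, `[CH:3]1=[CH:4][C@@H:6](c2ccncc2)[N:5]=[N:2][CH2:9]1`. It is a six-membered ring, and going round it you meet C6, C4, C3, C9, N2, N5 and then C6 again. C6 carries one hydrogen and the heteroaryl ring, and C9 is a methylene group. Every atom of the six-membered ring has a part in the change. The heteroaryl ring stands on C6 through the carbon opposite its nitrogen, and none of its bonds changes as drawn.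

What comes out at the other end? Two molecules: `[CH2:9]=[CH:3]/[CH:4]=[CH:6]\c1ccncc1`, a diene with the chain C6, C4, C3, C9, and `N#N`. The double bonds of the diene are C6-C4 and C3-C9, with C4-C3 as the single bond between them. As drawn, the heteroaryl ring and C3 stand cis on the C6-C4 double bond. C6, the stereocentre of the reactant, is a plain alkene carbon in the product. Draw the arrows and three electron pairs shift round the six atoms. How high is the barrier to all of this?

Each number in a solvent rests on single points at the gas-phase geometries, in electronic energy at B3LYP-D3(BJ)/def2-SVP, and is set against the gas phase; the barrier is counted from the minimum at the reactant end of the path; up to 0.5 kcal/mol counts as about the same. What comes next belongs to the one saddle point that joins the ring to the diene and dinitrogen. For this extrusion, the calculation finds a barrier of 8.4 kcal/mol in the gas phase. The conductor-like model raises the barrier by 2.1 kcal/mol in acetonitrile and raises it by 1.2 kcal/mol in toluene. SMD raises the barrier by 2.7 kcal/mol in acetonitrile and raises it by 1.5 kcal/mol in toluene. Between the conductor-like model and SMD the barrier differs most for acetonitrile: by 0.6 kcal/mol, SMD's being the higher. By charge is meant the IAO charge. The labelled atoms are the six ring atoms as drawn, C6, C4, C3, C9, N2 and N5: C6-N5 and C9-N2 break, C6-C4 and C3-C9 rise to double bonds, C4-C3 drops to a single bond, and N2-N5 rises to a triple bond. At the transition state the labelled atoms bear about as much charge, signs aside, as at the reactant end of the path. Of every 100 steps computed alike whose labelled atoms bear about as much charge, signs aside, at the transition state, acetonitrile in the conductor-like model lowers the barrier in 48, leaves it about the same in 35 and raises it in 17: this step is one of the 17 with the higher barrier; in SMD acetonitrile raises this step's barrier.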